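`[H]/N=[C:1](\C(C)=O)[NH:4][C-:3]=[NH2+]`

The bonds that change lie in a ring of three atoms, C1, C3 and N4, and this ring is the shape of the transition state. In the reactant `[H]/N=[C:1](\C(C)=O)[NH:4][C-:3]=[NH2+]` the imine carbon C1 carries an acetyl group and is bonded to N4, an amine nitrogen with one hydrogen. N4 in turn is bonded to C3, a carbon drawn with a formal negative charge next to a positively charged terminal nitrogen. C1 and C3 are both attached to N4 and share no bond with each other. In the product `[H]/N=[C:1](C(C)=O)/[C:3](N)=[N:4]/[H]` C1 is attached to C3, and N4 is bonded only to C3 and its hydrogen. The whole step reads `[H]/N=[C:1](\C(C)=O)[NH:4][C-:3]=[NH2+]>>[H]/N=[C:1](C(C)=O)/[C:3](N)=[N:4]/[H]`. C1-C3 forms and C1-N4 breaks, so the carbon substituent C1 moves from N4 to the neighbouring atom C3. In the drawn structures C3-N4 rises to a double bond, and the terminal nitrogen on C3 ends as an amino group.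

Several things are open. Where on the path does the transition state lie? How long are C1-C3 and C1-N4 there, and which of the two changes has come further? Do the bonds change in one stage or in several? How high is the barrier? Two conventions are needed for the answers: by bond order is meant the Wiberg bond order in the IAO basis, by charge the IAO charge, and unless something else is named, an energy here is an electronic energy at B3LYP-D3(BJ)/def2-SVP in the gas phase, and a barrier is counted from the minimum at the reactant end of the path.

As to the course of the path, along the path the bonds change in one stage. The place to look at is then the top of the path, where C1 is held between its old partner N4 and its new partner C3. The transition state lies at 70% of the stretch of the path in which the bonds change. At that place the three-atom ring can be inspected directly: 70% into the stretch of the path in which the bonds change, the electronic energy at B3LYP-D3(BJ)/def2-SVP in the gas phase stands at 47.9 kcal/mol above the minimum at the reactant end of the path; C1-C3 is 1.66 Å long (bond order 0.65), C1-N4 is 1.63 Å long (0.63). For the comparison of the two bonds, C1-C3 is further along than C1-N4 at the transition state. For the position of the saddle point, judged by how far the bond changes have come, the transition state is central. The progress of each bond can also be located on the path itself: C1-C3 reaches half of its change at 64% of the stretch of the path in which the bonds change, and C1-N4 reaches half of its change at 72% of that stretch.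

The height of the saddle point comes next. The climb comes out as a barrier of 47.9 kcal/mol in electronic energy above the minimum at the reactant end of the path at B3LYP-D3(BJ)/def2-SVP in the gas phase. A single-point energy on the same geometries yields a barrier of 48.2 kcal/mol in electronic energy above the minimum at the reactant end of the path at ωB97M-V/def2-TZVP//B3LYP-D3(BJ)/def2-SVP in the gas phase.

What remains is the product end of the stretch. The things to look at there are the distance between C1 and the nitrogen it has left, the length of the new carbon-carbon link, and the energy at that place. In the calculation, 100% into the stretch of the path in which the bonds change, the electronic energy at B3LYP-D3(BJ)/def2-SVP in the gas phase stands at 9.7 kcal/mol above the minimum at the reactant end of the path; C1-C3 is 1.52 Å long (bond order 0.94), C1-N4 is 2.08 Å long (0.09).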